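In `C1CC1[NH2+:8][BH3-:7].C[C@H](Br)[CH:4]=[O:3]>>C1CC1[NH:8][BH2:7].C[C@H](Br)[CH2:4][OH:3]`, H8-O3 forms and H7-C4 forms, while H8-N8 breaks and B7-H7 breaks. As drawn, from left to right, this step is a transfer of two hydrogens from an amine borane to a carbonyl group. In the amine borane, N8 carries a formal positive charge and B7 a formal negative one. N8 is bonded to B7, to H8, to a second hydrogen and to a carbon of a three-membered ring; B7 bears H7 and two other hydrogens. The second molecule is an aldehyde: C4 is double-bonded to O3, bears one hydrogen and is joined to a stereogenic carbon that carries a bromine atom, a methyl group and a hydrogen. H7 passes from B7 to C4, and H8 passes from N8 to O3. C4-O3 drops to a single bond. The oxygen O3 ends as part of a hydroxyl group, in an alcohol whose carbon C4 bears two hydrogens. In the other product, N8 and B7 have no formal charge; N8 bears one hydrogen and B7 two. The zero of every barrier is the separated molecules; every structure stays as optimised in the gas phase; a solvent model changes the energy alone; barriers are told in electronic energy, at B3LYP-D3(BJ)/def2-SVP. The barrier of this step is 2.6 kcal/mol in a conductor-like polarizable continuum model of acetonitrile, 4.0 kcal/mol in the SMD (solvation model based on density) continuum model of acetonitrile; that makes a shift of +1.4 kcal/mol. Among the steps counted for the class, 292 in all, the median shift of the barrier is +1.4 kcal/mol; eight of ten lie between +1.1 kcal/mol and +1.6 kcal/mol; this step belongs to those counted and lies within that span. Should a further step of the class come up, to get the barrier in the SMD model of acetonitrile, add 1.4 kcal/mol to the one in the conductor-like model of acetonitrile; the margin that goes with the estimate is 0.3 kcal/mol, the farthest that the span runs from its median; what the margin covers is the shift's spread among the counted steps, not a model's error. Put to this step, the rule gives 2.6 kcal/mol plus 1.4 kcal/mol, or 4.0 kcal/mol: to the tenth the barrier computed in the SMD model of acetonitrile; had nothing been added, 1.4 kcal/mol would lie between the two.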